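The groups at the reacting atoms can be read from the drawn step, `CC(=O)OC[C@@:2]1(C(F)(F)F)[CH2:5][C:6](=O)[O:3]1>>CC(=O)OC[C:2](C(F)(F)F)=[CH2:5].O=[C:6]=[O:3]`. As drawn, from left to right, this step is a loss of carbon dioxide from a beta-lactone ([2+2] cycloreversion to an alkene). The reactant `CC(=O)OC[C@@:2]1(C(F)(F)F)[CH2:5][C:6](=O)[O:3]1` has a four-membered ring made of C2, C5, C6 and O3, in which O3 is the ring oxygen and C6 is the carbonyl carbon with its exocyclic oxygen. C2 is a stereocentre: besides its ring bonds to O3 and C5, it carries a trifluoromethyl group and an acetoxymethyl group. C5 is a ring methylene with two hydrogens, and it joins C2 to C6. On the way to the products, C5-C6 breaks and C2-O3 breaks. C5-C2 rises to a double bond, and O3-C6 rises to a double bond. The alkene `[CH2:5]=[C:2](COC(C)=O)C(F)(F)F` has C5 as its terminal methylene, and C2 is no stereocentre there. The second product, `O=[C:6]=[O:3]`, is carbon dioxide, with C6 bonded to O3 and to the oxygen of the lactone carbonyl. A solvent model enters by single points alone, on the geometries optimised in the gas phase; every barrier here is an electronic energy at B3LYP-D3(BJ)/def2-SVP; barriers are heights above the reactant at its lowest located minimum. The barrier of this step is 42.1 kcal/mol in the gas phase, 41.1 kcal/mol in a conductor-like polarizable continuum model of toluene: a change of -1.0 kcal/mol. In the class as counted, 172 steps, the same change of medium shifts the barrier by -2.1 kcal/mol in the median, and by -3.5 kcal/mol to -0.3 kcal/mol in eight of ten; this step belongs to those counted and lies within that span. With a further step of the class in view, its barrier in the gas phase less 2.1 kcal/mol stands for the one in the conductor-like model of toluene, the margin being 1.8 kcal/mol (so far does the span reach from its median); the margin is as wide as the shift scatters in the class and says nothing of a model's accuracy; the margin of this class is larger than half of its median shift (1.8 kcal/mol against 2.1 kcal/mol): in eight of ten counted steps the barrier shifts the same way, by -3.5 kcal/mol at one end and -0.3 kcal/mol at the other. For the step at hand, 42.1 kcal/mol less 2.1 kcal/mol gives 40.0 kcal/mol; computed in the conductor-like model of toluene, the barrier is 41.1 kcal/mol, so that 1.1 kcal/mol lies between the two, inside the margin; without the 2.1 kcal/mol of the rule the gap is 1.0 kcal/mol, the smaller of the two: here the 2.1 kcal/mol takes the estimate further off.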